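Notes to self, one step. The forecaster could see the structures and the bonds that change, and it could see no number from the calculation. The reaction as drawn: `c1c([c:2]([Cl:5])ncc1)CO[C@@H]1c2ccc(Cl)cc2S[C@@H]1Cn1ccnc1.c1ccc[n-:4]1>>c1cc(CO[C@H]2[C@H](Sc3cc(Cl)ccc23)Cn2ccnc2)[c:2](-[n:4]2cccc2)nc1.[Cl-:5]`. In kind, the step is an attack of an anion at an aromatic carbon that bears a halogen. In the substrate, C2 carries Cl5 and stands next to the ring nitrogen. In the pyrrolide, N4 carries the negative charge. Two bonds change: C2-N4 forms and C2-Cl5 breaks.

The forecaster reasoned that the ring nitrogen next to C2 could take up the negative charge during addition, and that no stronger acceptor on the ring would help. The forecaster assumed that the bare anion would be bound strongly against polarized hydrogens of the substrate, and that moving the charge from those contacts to the ring carbon would cost extra energy. The forecaster reasoned that the pyrrolide would have to localize its spread charge on nitrogen in order to bond. The forecaster judged that these costs would set the height of the barrier. For the geometry, the forecaster reasoned that the nucleophile would have to come close before the ring accepted charge. The forecaster pictured a roughly balanced transition state, with the new bond well developed and the carbon-chlorine bond stretched beyond its normal length.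

Now the calculation. Behind both geometries and energies stands a neural network potential named OrbMol v2. Counting starts at the partners' complex, with gas-phase electronic energy, unless noted. The step has a barrier that comes to 14.6 kcal/mol. The blind forecast of 20.0 kcal/mol for the barrier ended up 5.4 kcal/mol too high. Beside it stands a reaction energy that comes to -35.9 kcal/mol from start to end of the path, the products staying together as one complex. The barrier belongs to a single initial conformer.

Next, the structures. Wiberg bond orders and charges were computed with GFN2-xTB. On the charge side, the pyrrolide has given up charge at the saddle point, and the substrate has taken up charge at the saddle point.

The new bond comes up here. The saddle point shows a C2-N4 bond order of 0.41 at the transition state and a C2-N4 distance of 1.96 Å in the transition state. The guess of 1.85 Å for C2-N4 lay 0.11 Å too short. The product has a C2-N4 length of 1.42 Å in the path's last minimum.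

Now the bond that breaks. The reactant has C2-Cl5 measuring 1.76 Å at the path's start. The saddle point shows a C2-Cl5 bond order of 0.87 at the transition state and a C2-Cl5 distance of 1.81 Å at the transition state. The guess of 2.10 Å for C2-Cl5 ended up 0.29 Å too long. The potential was fitted to ωB97M-V/def2-TZVPD. To agree with DFT on like steps, the energy of the saddle point was lowered by three tenths of a kcal/mol.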